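The question is how high the barrier of the step `CS(=O)(=O)[C:6]([CH:4]=[CH2:7])=[CH2:3].COC(=O)C[CH:5]=[O:1]>>COC(=O)C[C@@H:5]1[CH2:3][C:6](S(C)(=O)=O)=[CH:4][CH2:7][O:1]1` comes out at each of three levels of theory on one set of optimised structures.

Two bonds must be made: C3-C5 forms between a methylene end of the diene and the carbonyl carbon, and C7-O1 forms between the other methylene end and the carbonyl oxygen. No bond breaks outright, but C5-O1 drops to a single bond, C3-C6 drops to a single bond and C4-C7 drops to a single bond, while C6-C4 rises to a double bond. C6, the carbon between C3 and C4, carries the methylsulfonyl group, and C5 carries the methylene that leads to the ester group. The product holds a ring of six atoms, running O1, C5, C3, C6, C4, C7 and back to O1. As drawn, from left to right, this step is a hetero-Diels-Alder reaction of a diene with a heterodienophile.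

The saddle point and the minima on both sides were optimised at B3LYP-D3(BJ)/def2-SVP, and every other level is a single point on those geometries. At the saddle point the reacting atoms form a ring of six atoms, and the transition state is endo. How high is the barrier at the level of the geometries? What do the two single points give? And by how much, and in which direction, does each differ from the reference?

To begin with the energies, unless something else is named, an energy here is an electronic energy at B3LYP-D3(BJ)/def2-SVP in the gas phase and a barrier is counted from the separated molecules. The calculation puts the step at an 11.9 kcal/mol barrier in electronic energy above the separated molecules at B3LYP-D3(BJ)/def2-SVP in the gas phase. The first single point on these structures gives a 17.6 kcal/mol barrier in electronic energy above the separated molecules at M06-2X/6-311+G(d,p)//B3LYP-D3(BJ)/def2-SVP in the gas phase. The second single point yields a 15.5 kcal/mol barrier in electronic energy above the separated molecules at PBE0-D3(BJ)/def2-TZVP//B3LYP-D3(BJ)/def2-SVP in the gas phase.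

What does the whole step release or cost, from reactants to product? The level of the geometries has a -36.1 kcal/mol reaction energy in electronic energy between the separate, relaxed molecules of the two sides at B3LYP-D3(BJ)/def2-SVP in the gas phase. The first single point brings a -35.2 kcal/mol reaction energy in electronic energy between the separate, relaxed molecules of the two sides at M06-2X/6-311+G(d,p)//B3LYP-D3(BJ)/def2-SVP in the gas phase. The second comes to a -35.4 kcal/mol reaction energy in electronic energy between the separate, relaxed molecules of the two sides at PBE0-D3(BJ)/def2-TZVP//B3LYP-D3(BJ)/def2-SVP in the gas phase.

There remains the difference between each single-point barrier and the reference. Taking the single points in the same order, with B3LYP-D3(BJ)/def2-SVP as the reference, M06-2X/6-311+G(d,p)//B3LYP-D3(BJ)/def2-SVP gives a barrier, counted from the separated molecules, that is 5.7 kcal/mol higher, in electronic energy in the gas phase. For the remaining single point, with B3LYP-D3(BJ)/def2-SVP as the reference, PBE0-D3(BJ)/def2-TZVP//B3LYP-D3(BJ)/def2-SVP gives a barrier, counted from the separated molecules, that is 3.6 kcal/mol higher, in electronic energy in the gas phase.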